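A ring of six reacting atoms stands at the saddle point of `[CH2:8]=[CH2:2].CC(C)[C:4](C)([C:6]#N)[OH:3]>>N#[C:6][CH2:2][CH3:8].CC(C)[C:4](C)=[O:3]`. Going round it, the atoms are H3, C8, C2, C6, C4 and O3.

What do the drawn structures say about the bonds of that ring? Two bonds form, C8-H3 and C2-C6. Two break, O3-H3 and C4-C6. C4-O3 rises to a double bond, and C2-C8 drops to a single bond. On the left of the arrow, C4 carries a methyl group, an isopropyl group, the hydroxyl group and the cyano group. On the right, the cyano group stands on C2 of a chain whose other end, C8, has taken up H3, and C4 is the carbonyl carbon of `CC(=O)C(C)C`.

Where do the structures of the calculation come from? The saddle point and the minima on both sides were optimised at B3LYP-D3(BJ)/def2-SVP. Each other level here, B3LYP/def2-SVP, M06-2X/def2-TZVP and ωB97M-V/def2-TZVP, is a single point on those geometries.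

Three questions remain open. How far does the barrier differ from level to level, and in which direction? How high is it at each level? What does the reaction energy come to at each?

The shifts settle the first question. Barriers are counted from the separated molecules; unless something else is named they are given in electronic energy, in the gas phase, at B3LYP-D3(BJ)/def2-SVP. Here, going from B3LYP-D3(BJ)/def2-SVP to B3LYP/def2-SVP//B3LYP-D3(BJ)/def2-SVP, in electronic energy in the gas phase, raises the barrier, counted from the separated molecules, by 5.7 kcal/mol. The two remaining levels carry other functionals and another basis set in their names. Next, going from B3LYP-D3(BJ)/def2-SVP to M06-2X/def2-TZVP//B3LYP-D3(BJ)/def2-SVP, in electronic energy in the gas phase, raises the barrier, counted from the separated molecules, by 11.8 kcal/mol. Finally, going from B3LYP-D3(BJ)/def2-SVP to ωB97M-V/def2-TZVP//B3LYP-D3(BJ)/def2-SVP, in electronic energy in the gas phase, raises the barrier, counted from the separated molecules, by 13.3 kcal/mol.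

Now the barriers themselves, level by level. The starting figure is a 44.3 kcal/mol barrier in electronic energy above the separated molecules at B3LYP-D3(BJ)/def2-SVP in the gas phase. Then comes a 49.9 kcal/mol barrier in electronic energy above the separated molecules at B3LYP/def2-SVP//B3LYP-D3(BJ)/def2-SVP in the gas phase. The third figure is a 56.1 kcal/mol barrier in electronic energy above the separated molecules at M06-2X/def2-TZVP//B3LYP-D3(BJ)/def2-SVP in the gas phase. The fourth is a 57.6 kcal/mol barrier in electronic energy above the separated molecules at ωB97M-V/def2-TZVP//B3LYP-D3(BJ)/def2-SVP in the gas phase.

What remains is the energy between the two sides of the reaction, taken in the same order of levels. The calculation begins with a reaction energy of -23.8 kcal/mol in electronic energy between the separate, relaxed molecules of the two sides at B3LYP-D3(BJ)/def2-SVP in the gas phase. Then comes a reaction energy of -26.4 kcal/mol in electronic energy between the separate, relaxed molecules of the two sides at B3LYP/def2-SVP//B3LYP-D3(BJ)/def2-SVP in the gas phase. The third figure is a reaction energy of -20.4 kcal/mol in electronic energy between the separate, relaxed molecules of the two sides at M06-2X/def2-TZVP//B3LYP-D3(BJ)/def2-SVP in the gas phase. The fourth is a reaction energy of -21.1 kcal/mol in electronic energy between the separate, relaxed molecules of the two sides at ωB97M-V/def2-TZVP//B3LYP-D3(BJ)/def2-SVP in the gas phase.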